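What has to be made and broken in `c1coc([C@@H:3]2[CH:6]=[CH:9][S:7]2)n1>>c1coc(/[CH:3]=[CH:6]/[CH:9]=[S:7])n1`? Start with S7-C3: it breaks, and it is the one bond that the drawing breaks outright. No new bond forms between atoms that were apart. S7-C9 rises to a double bond. C6-C3 rises to a double bond. C9-C6 drops to a single bond. The reactant holds a four-membered ring of three carbons and one sulfur. C3 carries a five-membered ring with one oxygen and one nitrogen, and that ring stays as drawn on both sides. In the product S7 ends an open chain, doubly bonded to C9.

As drawn, from left to right, this step is a four-electron ring opening of a 2H-thiete.

What has to be known next? How high does the path climb between these two structures? And what exactly is being quoted when somebody says "the barrier"? One saddle point can carry several numbers, all correct, so the convention comes first. Which energy, counted from where, by which method, in which medium? Unless something else is named, an energy here is an electronic energy at ωB97M-V/def2-TZVP on geometries from B3LYP-D3(BJ)/def2-SVP in the gas phase and a barrier is counted from the reactant at its lowest located minimum. On those terms, the calculation arrives at a 24.1 kcal/mol barrier above the reactant at its lowest located minimum, in electronic energy at ωB97M-V/def2-TZVP//B3LYP-D3(BJ)/def2-SVP in the gas phase.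

What becomes of that number when the structures stay as they are and only the method for the energy changes? The barrier in electronic energy above the reactant at its lowest located minimum in the gas phase, always with the saddle point and the minima on both sides as optimised at B3LYP-D3(BJ)/def2-SVP, comes to 15.3 kcal/mol at B3LYP-D3(BJ)/def2-SVP, 14.1 kcal/mol at B3LYP/6-31G(d), 15.3 kcal/mol at B3LYP-D3(BJ)/def2-TZVP and 24.1 kcal/mol at ωB97M-V/def2-TZVP.

Each of those values can also be read against the method that produced the geometries. Two such comparisons are available. In electronic energy in the gas phase, the change from B3LYP-D3(BJ)/def2-SVP to B3LYP/6-31G(d)//B3LYP-D3(BJ)/def2-SVP lowers the barrier, counted from the reactant at its lowest located minimum, by 1.2 kcal/mol. In electronic energy in the gas phase, the change from B3LYP-D3(BJ)/def2-SVP to B3LYP-D3(BJ)/def2-TZVP//B3LYP-D3(BJ)/def2-SVP moves the barrier, counted from the reactant at its lowest located minimum, by 0.0 kcal/mol: the two values count as about the same.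

One question remains about the climb itself: what does a continuum around the molecule do to it? Two solvents were tried, each with two models. Start with the first solvent. At B3LYP-D3(BJ)/def2-SVP, in electronic energy, a conductor-like polarizable continuum model of acetonitrile in place of the gas phase lowers the barrier, counted from the reactant at its lowest located minimum, by 1.1 kcal/mol. Its second model comes next. At B3LYP-D3(BJ)/def2-SVP, in electronic energy, the SMD (solvation model based on density) continuum model of acetonitrile in place of the gas phase lowers the barrier, counted from the reactant at its lowest located minimum, by 1.3 kcal/mol. Then comes the other solvent. At B3LYP-D3(BJ)/def2-SVP, in electronic energy, a conductor-like polarizable continuum model of toluene in place of the gas phase moves the barrier, counted from the reactant at its lowest located minimum, by 0.5 kcal/mol: the two values count as about the same. Its second model remains. At B3LYP-D3(BJ)/def2-SVP, in electronic energy, the SMD (solvation model based on density) continuum model of toluene in place of the gas phase moves the barrier, counted from the reactant at its lowest located minimum, by 0.8 kcal/mol: the two values count as about the same.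

Where does the step lead? The step closes with a reaction energy of -14.7 kcal/mol between the minima at the two ends of the path, in electronic energy at B3LYP-D3(BJ)/def2-SVP in the gas phase. The step also shows a reaction energy of -5.9 kcal/mol between the minima at the two ends of the path, in electronic energy at ωB97M-V/def2-TZVP//B3LYP-D3(BJ)/def2-SVP in the gas phase.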